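`C[Si](C)(C)[C:8]([CH:7]=[CH2:4])=[CH2:1].N#C[C:2]#[C:6]C#N`

A trimethylsilyl group sits on C8, bonded directly to the reacting methylene end C1, and a cyano group sits on each of the reacting carbons C2 and C6 in the reaction `C[Si](C)(C)[C:8]([CH:7]=[CH2:4])=[CH2:1].N#C[C:2]#[C:6]C#N>>C[Si](C)(C)[C:8]1=[CH:7][CH2:4][C:2](C#N)=[C:6](C#N)[CH2:1]1`. As drawn, from left to right, this step is a Diels-Alder reaction with an alkyne as the dienophile.

One molecule, `[CH2:4]=[CH:7][C:8](=[CH2:1])[Si](C)(C)C`, is a butadiene whose four-carbon chain runs C1, C8, C7, C4, with double bonds drawn between C8 and C1 and between C7 and C4. C1 and C4 are methylene ends, each carrying two hydrogens. C7 carries one hydrogen, and C8 carries the silyl group and no hydrogen, so the two ends of the diene differ as drawn: C1 is attached to the silyl-bearing carbon, C4 to the carbon with the hydrogen. The other molecule, `N#C[C:2]#[C:6]C#N`, has a triple bond between C2 and C6 and no hydrogen at all; it is symmetric as drawn, with C2 and C6 equivalent.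

Two bonds form, C4-C2 and C1-C6, each joining a methylene end of the diene to a carbon of the alkyne. At the saddle point the reacting atoms C1, C8, C7, C4, C2 and C6 form a ring of six atoms. In the same step, C8-C1 and C4-C7 each drops to a single bond, C7-C8 rises to a double bond, and C2-C6 drops from a triple to a double bond. The product, `C[Si](C)(C)[C:8]1=[CH:7][CH2:4][C:2](C#N)=[C:6](C#N)[CH2:1]1`, is a six-membered carbon ring with the silyl group on the new double bond at C8 and a cyano group on each carbon of the double bond between C2 and C6, flanked by the methylene carbons C4 and C1.

Electronic energies in the gas phase, barriers from the separated molecules; both levels on geometries from B3LYP-D3(BJ)/def2-SVP. At M06-2X/def2-TZVP this step's barrier is 13.6 kcal/mol, at ωB97M-V/def2-TZVP 13.4 kcal/mol: a move by -0.2 kcal/mol. Over 78 steps of the class, computed alike, that change has a median of +0.1 kcal/mol; its middle eight tenths run from -0.5 kcal/mol to +0.7 kcal/mol: this step lies inside that span. The class's median move, +0.1 kcal/mol, is small: what counts on a next step of this class computed alike is the allowance: the barrier at M06-2X/def2-TZVP with the median added came within 0.6 kcal/mol of the barrier at ωB97M-V/def2-TZVP in eight of ten or more of these steps. For this step too the sum came within the allowance: 13.7 kcal/mol, 0.3 kcal/mol from its barrier at ωB97M-V/def2-TZVP; taken as it is, the barrier at M06-2X/def2-TZVP misses that at ωB97M-V/def2-TZVP by 0.2 kcal/mol; this step is one of the 78 steps counted.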